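Here is today's step on the board: `CC(C)C/[CH:2]=[CH:9]/[CH2:8][O:1][C:7](C(Cl)(Cl)Cl)=[NH:3]>>CC(C)C[C@H:2]([CH:9]=[CH2:8])[NH:3][C:7](C(Cl)(Cl)Cl)=[O:1]`. The first thing the forecaster thought was that this step should release a great deal of energy. It reasoned that a carbon-oxygen double bond would take the place of a carbon-nitrogen double bond, and it argued that the amide would gain extra stabilisation.

The step drawn here, read from left to right, is a [3,3]-sigmatropic rearrangement of an allylic imidate to an amide (the Overman type).

Now read the drawing with me. What is joined to what on the left? O1 links C8 to C7, and C7 carries the trichloromethyl group and a double bond to N3. From C8 the chain runs to C9, which is double-bonded to C2, and C2 bears the isobutyl group. What changes on the right? N3-C2 forms and O1-C8 breaks. C7-O1 rises to a double bond and N3-C7 drops to a single bond. C8-C9 rises to a double bond and C9-C2 drops to a single bond.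

So what would somebody with only this drawing say about the transition state? The forecaster concluded that it would be early, given all that energy to release. It expected the breaking carbon-oxygen bond to be stretched only somewhat and the forming nitrogen-carbon bond to be still long. And the barrier? The forecaster argued that a strong bond must be partly broken while the six atoms are organised, and that this should cost real energy. The forecaster thought the trichloromethyl group would make the oxygen a better leaving group, and it reasoned that this would lower the barrier relative to an unsubstituted imidate.

Now to the calculation. How does the path run? The path runs in one stage. At the saddle point N3, C7, O1, C8, C9 and C2 form a ring of six atoms, and the shape of that ring is a chair.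

You will want the two key bonds next, so take the breaking one. The calculation opens with O1-C8 measuring 1.45 Å at the reactant end of the path. Next comes O1-C8 measuring 1.99 Å at the transition state; the forecast of 1.92 Å for O1-C8 is 0.07 Å shorter than the calculated value and counts as a hit.

Turn to the forming bond, and start from the finished amide, with N3-C2 measuring 1.47 Å at the product end of the path. Next comes N3-C2 measuring 2.23 Å at the transition state. The forecast of 2.20 Å for N3-C2 is 0.03 Å shorter than the calculated value and counts as a hit.

What motion carries the molecule across the saddle? The calculated structure there has a single imaginary frequency of 376i cm-1. Of the stretching of the two forming and breaking bonds in the imaginary mode, O1-C8 makes up 57%.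

How high is the climb? You need one convention for that: the level is ωB97M-V/def2-TZVP//B3LYP-D3(BJ)/def2-SVP in the gas phase and the energies are given in electronic energy, unless something else is named; a barrier is counted from the reactant at its lowest located minimum. Across the whole step the calculation has a -17.0 kcal/mol reaction energy in electronic energy between the separate, relaxed molecules of the two sides at ωB97M-V/def2-TZVP//B3LYP-D3(BJ)/def2-SVP in the gas phase. For the climb itself, the calculation gives a barrier in electronic energy above the reactant at its lowest located minimum at ωB97M-V/def2-TZVP//B3LYP-D3(BJ)/def2-SVP in the gas phase that comes to 34.5 kcal/mol. The blind forecast of 27.0 kcal/mol for the barrier in electronic energy above the reactant at its lowest located minimum at ωB97M-V/def2-TZVP//B3LYP-D3(BJ)/def2-SVP in the gas phase lies 7.5 kcal/mol under the calculated value.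

That leaves the look of the transition state, and here you need a second convention: charges are IAO charges and bond orders are Wiberg bond orders in the IAO basis, at B3LYP-D3(BJ)/def2-SVP. What happens to the charges? The oxygen of the ring opens with -0.33 e on O1 at the reactant end of the path, and then comes -0.43 e on O1 at the transition state. The carbon that receives the nitrogen shows -0.11 e on C2 at the reactant end of the path, and then 0.02 e on C2 at the transition state.

Now the bonds of the ring, one pair at a time. The optimised structure has O1-C8 with a bond order of 0.36 and N3-C2 with a bond order of 0.28. Around C7 you find C7-O1 with a bond order of 1.40 and N3-C7 with a bond order of 1.57. Around C9 you find C8-C9 with a bond order of 1.44 and C9-C2 with a bond order of 1.47.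

How far along is each of the two key bonds? O1-C8 stands at 60% of its change in bond order. N3-C2 stands at 29% of its change in bond order. O1-C8 is further along than N3-C2 at the transition state. The two forming and breaking bonds have made 44% of their change in bond order on average at the transition state. The blind forecast that the transition state would be early does not hold: the transition state is central.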